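What exactly changes in this step, atom by atom, and what can I carry from it to a further step of the same class?

Start with the groups at the reacting atoms, as drawn in `C[C:4](=[O:1])[N:7](C)[SiH2:3]c1c(F)c(F)c(F)c(F)c1F>>C/[C:4]([O:1][SiH2:3]c1c(F)c(F)c(F)c(F)c1F)=[N:7]\C`: Si3 carries two hydrogens and a pentafluorophenyl ring, N7 carries a methyl group, and C4, the neighbour of N7, carries a second methyl group.

As drawn, from left to right, this step is a 1,3-shift of a silyl group from nitrogen to oxygen.

The molecule on the left is an amide with silicon on its nitrogen: C4 is a carbonyl carbon, double-bonded to O1 and single-bonded to N7, and N7 has three neighbours, namely C4, Si3 and its methyl group. The molecule on the right is a silyl imidate: O1 has two neighbours, C4 and Si3, and N7 has two, C4 and its methyl group. Both molecules are neutral and hold the same atoms, one molecule on each side of the arrow.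

The new bond is Si3-O1, and Si3-N7 is lost, so Si3 passes from N7 to O1. At C4, C4-O1 drops to a single bond and N7-C4 rises to a double bond. The ring on Si3 is bonded to it through one carbon, and the five remaining ring carbons each bear a fluorine, two of them on the carbons next to the one bonded to Si3.

A reaction energy is the difference between the reactant and the product, each at its lowest located minimum; all energies are electronic energies in the gas phase; both levels are run on one set of geometries, from B3LYP-D3(BJ)/def2-SVP. The reaction energy of this step is 5.8 kcal/mol at B3LYP-D3(BJ)/def2-SVP, 4.0 kcal/mol at B3LYP-D3(BJ)/def2-TZVP; that is a shift of -1.8 kcal/mol. Over 198 counted steps of this class, the median shift is -1.7 kcal/mol and eight of ten fall between -2.3 kcal/mol and -1.5 kcal/mol; this step, one of those counted, lies inside that span. For a further step of this class, the reaction energy at B3LYP-D3(BJ)/def2-TZVP is estimated as the one at B3LYP-D3(BJ)/def2-SVP less 1.7 kcal/mol, with a margin of 0.6 kcal/mol, that span's farthest reach from its median; it is the shift's spread that the margin measures: how near either level comes to the true value is another matter. Applied to this step, the rule turns 5.8 kcal/mol into 4.1 kcal/mol (less 1.7 kcal/mol); the value computed at B3LYP-D3(BJ)/def2-TZVP is 4.0 kcal/mol, 0.1 kcal/mol away, inside the margin.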